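`[CH2:6]=[N+:8]=[N-:3].CC(=O)O[CH:7]=[C:2](C)C`

Two new bonds have to be made here: C6-C2 and N3-C7. No bond has to vanish altogether, but two drawn double bonds have to give way: C6-N8 drops to a single bond, and C2-C7 drops to a single bond. The link between N8 and N3 is drawn double on both sides of the arrow, so the drawing alone says nothing of any change there.

Which atoms are these? In `[CH2:6]=[N+:8]=[N-:3]`, C6 is the methylene end of the diazo compound, N8 is the central nitrogen with the formal plus charge, and N3 is the terminal nitrogen with the formal minus charge. In `CC(=O)O[CH:7]=[C:2](C)C`, the double bond joins C7, which carries a hydrogen and the oxygen of the acetoxy group, to C2, which carries two methyl groups. Each end of the diazo compound thus has its partner at one end of that double bond: C6 goes to C2, and N3 goes to C7. The molecule `CC(=O)O[C@@H:7]1[N:3]=[N:8][CH2:6][C:2]1(C)C` holds a ring of five atoms, C7, N3, N8, C6 and C2 in turn, with the acetoxy group on C7, both methyl groups on C2, and N3 and N8 joined by a double bond.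

The step drawn here, read from left to right, is a 1,3-dipolar cycloaddition of a diazo compound to an alkene.

Everything so far stands in the drawings. From here on the subject is the computed path from the reactant end to the product end, and two conventions apply to it. What follows is electronic energy at B3LYP-D3(BJ)/def2-SVP in the gas phase wherever nothing else is named, with each barrier counted from the complex of the two partners. The bond orders are of Wiberg's kind, in the IAO basis.

Where do C6 and C2, and N3 and C7, stand near the start of the stretch in which the bonds change? In the computed path, at 2% of the stretch of the path in which the bonds change the electronic energy at B3LYP-D3(BJ)/def2-SVP in the gas phase is 13.5 kcal/mol above the complex of the two partners, with C6-C2 at 2.62 Å (bond order 0.06), N3-C7 at 2.58 Å (0.05).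

The next thing to look for is the top of the energy profile. Where on the path does the transition state lie? In the calculation, the transition state lies at 36% of the stretch of the path in which the bonds change. Judged by how far the bond changes have come, the transition state is early.

How high is that saddle point? The calculation finds a barrier in electronic energy above the complex of the two partners at B3LYP-D3(BJ)/def2-SVP in the gas phase that comes to 23.6 kcal/mol. Beside it stands a barrier in electronic energy above the complex of the two partners at ωB97M-V/def2-TZVP//B3LYP-D3(BJ)/def2-SVP in the gas phase that comes to 25.5 kcal/mol.

Do the two ring closures belong to one stage of the path, or does the path stop at a minimum on the way? The path runs in one stage.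

What remains is to look at the two new bonds once more, at a point beyond the saddle point. What do C6-C2 and N3-C7 look like there, and where does the energy stand? The computed path has it that at 74% of the stretch of the path in which the bonds change the electronic energy at B3LYP-D3(BJ)/def2-SVP in the gas phase is 1.7 kcal/mol above the complex of the two partners, with C6-C2 at 1.75 Å (bond order 0.86), N3-C7 at 1.95 Å (0.70).

At 74% of that stretch the path is not yet at its end: the energy there lies 25.0 kcal/mol above the minimum at the product end of the path. The calculation finds a reaction energy of -23.3 kcal/mol in electronic energy between the minima at the two ends of the path at B3LYP-D3(BJ)/def2-SVP in the gas phase. For steps of this kind the more reliable ωB97M-V/def2-TZVP puts the reaction energy about 8 kcal/mol lower than B3LYP-D3(BJ)/def2-SVP does, which would make it about -31 kcal/mol for this step.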